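We write the step on the board: `[CH:7]#[N+:1][NH-:9].CCC[C:2](C)=[CH2:3]>>CCC[C@:2]1(C)[NH:9][N:1]=[CH:7][CH2:3]1`. On seeing these structures, the forecaster pictured a high-energy, reactive dipole meeting an alkene with two alkyl groups on one carbon. The step drawn here, read from left to right, is a 1,3-dipolar cycloaddition of a nitrile imine to an alkene. Reading the drawing, we note that partner A is `[CH:7]#[N+:1][NH-:9]`, which bears N1, C7 and N9, and partner B is `[CH2:3]=[C:2](C)CCC`, which bears C2 and C3. The drawing tells us what must happen to the atoms. C7 joins the methylene end C3, N9 joins C2, which carries the methyl and propyl groups, and a ring of five atoms closes. In the product N1 stands doubly bonded to C7 and singly bonded to N9, and the carbon-carbon double bond of partner B has dropped to a single bond.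

Before any number goes up, let us follow the forecaster through to its guesses. The forecaster reasoned that the methyl and propyl groups would make C2 the harder carbon to reach. It expected an uneven saddle point, with C7-C3 the shorter contact and N9-C2 the longer one. Next the forecaster argued that turning two pi bonds into two sigma bonds and closing a stable ring should make the step strongly exothermic. It concluded that the saddle point should sit early on the path. For the height of the climb, the forecaster reasoned that the reactive dipole and the alkyl donors of partner B would give a small frontier-orbital gap, which should pull the barrier down. It expected the approach to the substituted carbon C2 to push the barrier up a little. The forecaster judged that these two pushes would settle on one figure for the electronic barrier above the separated molecules.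

Now we turn to the calculation and take the two contacts one at a time. How long is the contact between C7 and C3? The ring bond ends with a C7-C3 distance of 1.51 Å at the product end of the path, and the saddle point shows a C7-C3 distance of 2.28 Å at the transition state. The forecast of 2.15 Å for C7-C3 is 0.13 Å shorter than the calculated value and counts as a hit. What about the contact between N9 and C2? The product has an N9-C2 distance of 1.49 Å at the product end of the path, and the saddle point has an N9-C2 distance of 2.50 Å at the transition state. The forecast of 2.50 Å for N9-C2 is exactly the calculated value and counts as a hit.

From lengths we go on to bonding. For what follows, bond orders are Wiberg bond orders in the IAO basis and charges are IAO charges, at B3LYP-D3(BJ)/def2-SVP. At the saddle point the calculation has a C7-C3 bond order of 0.27 at the transition state and an N9-C2 bond order of 0.18. The bonds that carry the old framework stand at a C7-N1 bond order of 2.10, a C3-C2 bond order of 1.65 and an N1-N9 bond order of 1.48. How far along the way are the new bonds, then? On that scale, C7-C3 stands at 27% of its change in bond order, and N9-C2 stands at 19% of its change in bond order. On average the two forming bonds stand at 23% of their change in bond order, with a synchronicity of 0.83 at the transition state beside it. As to the place of this saddle point on the path, the blind forecast that the transition state would be early holds: this is an early transition state.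

We also look at the charges on C7 and N9. The calculation places -0.21 e on C7 at the reactant end of the path and then -0.14 e on C7 at the transition state. For the other atom it places -0.42 e on N9 at the reactant end of the path and then -0.39 e on N9 at the transition state.

Only now do we write energies on the board. Here the level is ωB97M-V/def2-TZVP//B3LYP-D3(BJ)/def2-SVP in the gas phase, energies are told in electronic energy and a barrier is measured from the separated molecules, save where something else is named. Over the whole step the calculation gives a -68.3 kcal/mol reaction energy in electronic energy between the separate, relaxed molecules of the two sides at ωB97M-V/def2-TZVP//B3LYP-D3(BJ)/def2-SVP in the gas phase. What does the climb to the saddle point consist of? We split the climb by partner on the board. The 11.4 kcal/mol of electronic energy to distort partner A, the 4.8 kcal/mol of electronic energy to distort partner B and the electronic interaction energy of -10.5 kcal/mol between them add up to the barrier of 5.7 kcal/mol in electronic energy above the separated molecules at B3LYP-D3(BJ)/def2-SVP in the gas phase. One figure remains for the board. The climb we set out to find comes out as a 9.2 kcal/mol barrier in electronic energy above the separated molecules at ωB97M-V/def2-TZVP//B3LYP-D3(BJ)/def2-SVP in the gas phase. The blind forecast of 13.0 kcal/mol for the barrier in electronic energy above the separated molecules at ωB97M-V/def2-TZVP//B3LYP-D3(BJ)/def2-SVP in the gas phase lies 3.8 kcal/mol over the calculated value.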